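Look at the drawing: `C/[CH:8]=[N+:6](/C)[O-:9].C/[CH:2]=[CH:7]/[N+](=O)[O-]>>C[C@@H:8]1[N:6](C)[O:9][C@H:7]([N+](=O)[O-])[C@H:2]1C`. In the first molecule a methyl group sits on C8, and its neighbour N6 carries a second methyl group and O9. N6 bears the positive charge and O9 the negative one. In the second molecule a methyl group sits on C2, and the nitro group sits on its neighbour C7. As drawn, from left to right, this step is a 1,3-dipolar cycloaddition of a nitrone to an alkene. C8-C2 and O9-C7 are the new bonds, and they close a five-membered ring of C8, N6, O9, C7 and C2. C8-N6 drops to a single bond, and so does C2-C7. In the product C8, C2 and N6 each keep a methyl group, and C7 keeps the nitro group.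

The forecaster pictured the nitrone as the electron-rich partner and the alkene as the electron-poor one. It expected the nitro group to lower the barrier relative to an alkene without such a group. An activation cost would remain all the same. The forecaster argued that two pi bonds turn into two single bonds, and that the reaction should give off energy. It expected the new ring, the lost conjugation of the alkene with the nitro group and the three neighbouring ring substituents to take back part of that gain.

How high is the climb, and where does the count begin? Energies are given in electronic energy at ωB97M-V/def2-TZVP//B3LYP-D3(BJ)/def2-SVP in the gas phase and a barrier is counted from the separated molecules, unless something else is named. The calculation gives a 13.9 kcal/mol barrier at ωB97M-V/def2-TZVP//B3LYP-D3(BJ)/def2-SVP in the gas phase, in electronic energy, above the separated molecules. The blind forecast of 12.0 kcal/mol for the barrier in electronic energy above the separated molecules at ωB97M-V/def2-TZVP//B3LYP-D3(BJ)/def2-SVP in the gas phase proved 1.9 kcal/mol too low, which counts as a hit.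

The two partners can also be counted from the complex they form, which gives an 18.9 kcal/mol barrier at ωB97M-V/def2-TZVP//B3LYP-D3(BJ)/def2-SVP in the gas phase, in electronic energy, above the complex of the two partners. The same question can be put at the level that built the geometry. Counted from the complex of the two partners the barrier in electronic energy at B3LYP-D3(BJ)/def2-SVP in the gas phase is 8.0 kcal/mol higher than counted from the separated molecules. Keep basis-set superposition in mind: with a double-zeta basis, partners that sit close use each other's basis functions, so the complex and the saddle point both come out a few kcal/mol too low relative to the separated molecules.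

Next comes the method, with the structures left alone. Keeping the structures of the saddle point and of the minima on both sides as B3LYP-D3(BJ)/def2-SVP gave them, the barrier in electronic energy above the separated molecules in the gas phase is 6.7 kcal/mol at B3LYP-D3(BJ)/def2-SVP, 13.6 kcal/mol at B3LYP-D3(BJ)/def2-TZVP, 14.8 kcal/mol at M06-2X/def2-TZVP, 8.8 kcal/mol at ωB97X-D/def2-SVP and 13.9 kcal/mol at ωB97M-V/def2-TZVP. Each of those methods can be set against the level that built the geometry. Going from B3LYP-D3(BJ)/def2-SVP to B3LYP-D3(BJ)/def2-TZVP//B3LYP-D3(BJ)/def2-SVP, in electronic energy in the gas phase, raises the barrier, counted from the separated molecules, by 6.9 kcal/mol. Likewise, going from B3LYP-D3(BJ)/def2-SVP to M06-2X/def2-TZVP//B3LYP-D3(BJ)/def2-SVP, in electronic energy in the gas phase, raises the barrier, counted from the separated molecules, by 8.1 kcal/mol. In the same way, going from B3LYP-D3(BJ)/def2-SVP to ωB97X-D/def2-SVP//B3LYP-D3(BJ)/def2-SVP, in electronic energy in the gas phase, raises the barrier, counted from the separated molecules, by 2.1 kcal/mol.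

The surrounding medium comes last. At B3LYP-D3(BJ)/def2-SVP, in electronic energy, a conductor-like polarizable continuum model of toluene in place of the gas phase raises the barrier, counted from the separated molecules, by 1.1 kcal/mol. For the second medium, at B3LYP-D3(BJ)/def2-SVP, in electronic energy, a conductor-like polarizable continuum model of acetonitrile in place of the gas phase raises the barrier, counted from the separated molecules, by 1.8 kcal/mol.

Now the far end of the path. The blind forecast of -25.0 kcal/mol for the reaction energy in electronic energy between the separate, relaxed molecules of the two sides at ωB97M-V/def2-TZVP//B3LYP-D3(BJ)/def2-SVP in the gas phase proved 10.1 kcal/mol too high. The step has a reaction energy of -35.1 kcal/mol at ωB97M-V/def2-TZVP//B3LYP-D3(BJ)/def2-SVP in the gas phase, in electronic energy, between the separate, relaxed molecules of the two sides. The path has a reaction energy of -30.0 kcal/mol at ωB97M-V/def2-TZVP//B3LYP-D3(BJ)/def2-SVP in the gas phase, in electronic energy, between the minima at the two ends of the path. The calculation also shows a reaction energy of -23.0 kcal/mol at B3LYP-D3(BJ)/def2-SVP in the gas phase, in electronic energy, between the minima at the two ends of the path.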